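A: Start from the drawing. The reactant is `c1[cH:9][n:4][nH]c1`, a five-membered ring with two nitrogens side by side. One nitrogen carries a hydrogen. The other, N4, carries none. C9 is the ring carbon bonded to N4, and C9 holds H9.

B: And the product?

A: With labels it is `c1[cH+][nH][nH:4][c-:9]1`. The former H9 now sits on N4, so both ring nitrogens carry a hydrogen. C9 is drawn with a negative formal charge and no hydrogen, and a positive formal charge is drawn on the carbon next to the other nitrogen. The whole step is `c1c[cH:9][n:4][nH]1>>c1[cH+][nH][nH:4][c-:9]1`.

B: So two bonds are at stake.

A: Yes. C9-H9 breaks. N4-H9 forms. The hydrogen moves between two neighbouring ring atoms, so the reacting atoms C9, H9 and N4 close a ring of three atoms at the transition state.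

B: Then my questions. Where on the path does the transition state lie? Do the two bonds change in one go or in separate stages? How high is the barrier?

A: Conventions before any values. For the energies, the level is B3LYP-D3(BJ)/def2-SVP in the gas phase and the energies are given in electronic energy, unless something else is named; a barrier is counted from the minimum at the reactant end of the path. For the bonds, by bond order is meant the Wiberg bond order in the IAO basis.

B: Take the staging question.

A: The calculation finds that along the path the bonds change in one stage.

B: Then show me H9 between its two partners. What are its two distances and bond orders there, and what does that cost?

A: The calculation puts it like this: 51% into the stretch of the path in which the bonds change, the electronic energy at B3LYP-D3(BJ)/def2-SVP in the gas phase stands at 82.5 kcal/mol above the minimum at the reactant end of the path; N4-H9 is 1.22 Å long (bond order 0.45), C9-H9 is 1.34 Å long (0.44).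

B: Where does each bond reach its own midpoint of change?

A: By the calculation, C9-H9 is half changed at 48% of the stretch of the path in which the bonds change, and N4-H9 is half changed at 51% of that stretch.

B: And the saddle point itself?

A: According to the calculation, the transition state lies at 55% of that stretch. In terms of bond progress, judged by how far the bond changes have come, the transition state is central.

B: Now the height. What does the calculation give for the top of the path?

A: The calculation gives a barrier of 82.8 kcal/mol in electronic energy above the minimum at the reactant end of the path at B3LYP-D3(BJ)/def2-SVP in the gas phase.

B: Is there a second energy on the same geometries?

A: There is, and it gives a barrier of 80.4 kcal/mol in electronic energy above the minimum at the reactant end of the path at ωB97M-V/def2-TZVP//B3LYP-D3(BJ)/def2-SVP in the gas phase.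

B: Move past the top. I want to look at H9 again on the product side: how long is its bond to N4, what bond order remains toward C9, and where does the energy stand?

A: In the calculation, 76% into the stretch of the path in which the bonds change, the electronic energy at B3LYP-D3(BJ)/def2-SVP in the gas phase stands at 77.5 kcal/mol above the minimum at the reactant end of the path; N4-H9 is 1.08 Å long (bond order 0.72), C9-H9 is 1.55 Å long (0.15).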